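`CC(C)[N:6]([CH:8]=[O:5])[Si:9](C)(C)C`

I start with what is drawn. N6 carries an isopropyl group, the formyl carbon C8 and the silicon Si9. Si9 carries three methyl groups. C8 carries one hydrogen and is double-bonded to O5. So O5 sits next to C8, and Si9 sits on N6. The whole step is this: `CC(C)[N:6]([CH:8]=[O:5])[Si:9](C)(C)C>>CC(C)/[N:6]=[CH:8]/[O:5][Si:9](C)(C)C`.

As drawn, from left to right, this step is a 1,3-shift of a silyl group from nitrogen to oxygen.

I read the bonds off the two sides. Si9-O5 forms. Si9-N6 breaks. N6-C8 rises to a double bond. C8-O5 drops to a single bond.

What should happen? I take the forecaster's reasoning before any number. The forecaster reasoned that silicon could hold both partners at once. The forecaster pictured a bridged silicon bound to N6 and O5 together. The forecaster argued that silicon would tolerate the expanded coordination. The forecaster thought that the bridged arrangement would be comparatively accessible. The isopropyl group on N6 should push on the silyl group in the reactant and should lower the barrier slightly. The forecaster expected a single stage with no intermediate. The forecaster expected Si9-O5 to change before Si9-N6. The transition state should be central. The forecaster also guessed a value for the barrier.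

Now I follow the path. What follows is electronic energy at B3LYP-D3(BJ)/def2-SVP in the gas phase wherever nothing else is named, with each barrier counted from the minimum at the reactant end of the path. The bond orders are of Wiberg's kind, in the IAO basis.

How many stages does the path have? The blind forecast that the path would run in one stage holds: the path has a single stage.

Where does the transition state lie? The transition state comes at 42% of the stretch of the path in which the bonds change.

I look at Si9 and its bonds to O5 and N6 there, and at 42% of the stretch of the path in which the bonds change the electronic energy at B3LYP-D3(BJ)/def2-SVP in the gas phase is 19.3 kcal/mol above the minimum at the reactant end of the path, with Si9-O5 at 2.00 Å (bond order 0.40), Si9-N6 at 2.10 Å (0.43).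

How high is that saddle? The calculation gives a 16.3 kcal/mol barrier in electronic energy above the minimum at the reactant end of the path at ωB97M-V/def2-TZVP//B3LYP-D3(BJ)/def2-SVP in the gas phase. The path itself has a 19.3 kcal/mol barrier in electronic energy above the minimum at the reactant end of the path at B3LYP-D3(BJ)/def2-SVP in the gas phase. The blind forecast of 22.0 kcal/mol for the barrier in electronic energy above the minimum at the reactant end of the path at B3LYP-D3(BJ)/def2-SVP in the gas phase lies 2.7 kcal/mol over the calculated value.

Is the saddle early, central or late by bond order? The blind forecast that the transition state would be central holds: the two forming and breaking bonds have made 50% of their change in bond order at the transition state, on average: by that measure (under 40% early, over 60% late) it is central; where it lies on the way, in per cent of the stretch, is another measure.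

Do Si9-O5 and Si9-N6 change together or one after the other? Si9-O5 is half changed at 38% of the stretch of the path in which the bonds change, and Si9-N6 is half changed at 46% of that stretch. The blind forecast that Si9-O5 would change before Si9-N6 along the path has the numbers leaning for it: they put Si9-O5 ahead, though not by enough on every measure for a firm call.

I stay on the path. Then I check Si9-O5 and Si9-N6 again, and at 75% of the stretch of the path in which the bonds change the electronic energy at B3LYP-D3(BJ)/def2-SVP in the gas phase is 12.6 kcal/mol above the minimum at the reactant end of the path, with Si9-O5 at 1.79 Å (bond order 0.63), Si9-N6 at 2.47 Å (0.15).

The point at 75% of that stretch is not the path's end: its energy stands 11.0 kcal/mol above the minimum at the product end of the path. The step carries a reaction energy of 1.6 kcal/mol in electronic energy between the minima at the two ends of the path at B3LYP-D3(BJ)/def2-SVP in the gas phase.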